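How high is the barrier of this step, and how far does that number differ from one level of theory to another?

Let us start with the bonds in `C/[CH:8]=[CH:1]/[CH-:7][N+:5]#[C:2]c1ccc(Br)cc1>>C[C@@H:8]1[CH:1]=[CH:7][N:5]=[C:2]1c1ccc(Br)cc1`: C2-C8 is the one bond that forms, and no bond breaks as drawn. C2 is the carbon that carries the bromophenyl group, and C8 is the end of the alkene that carries the methyl group. With C2-C8 in place, C1-C8 drops to a single bond and C7-C1 rises to a double bond. The carbon-nitrogen triple bond of the reactant is drawn as a double bond in the product. The formal minus charge on C7 and the formal plus charge on N5 are both gone from the drawing of the product, a neutral five-membered ring made of C2, N5, C7, C1 and C8. As drawn, from left to right, this step is a 1,5-electrocyclisation of a C-vinyl nitrile ylide.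

The saddle point and the minima on both sides were optimised at B3LYP-D3(BJ)/def2-SVP, in the gas phase. Every other level here is a single point on those structures. Two questions are open. How high is the saddle point above the reactant, and where does the product lie? And what do the other levels give for the same two quantities?

A word on convention: unless something else is named, an energy here is an electronic energy at B3LYP-D3(BJ)/def2-SVP in the gas phase and a barrier is counted from the reactant at its lowest located minimum. The level of the optimisation gives a 12.0 kcal/mol barrier at B3LYP-D3(BJ)/def2-SVP in the gas phase, in electronic energy, above the reactant at its lowest located minimum. For the step from end to end, the calculation has a -39.4 kcal/mol reaction energy at B3LYP-D3(BJ)/def2-SVP in the gas phase, in electronic energy, between the reactant and the product, each at its lowest located minimum.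

The next level keeps the functional of the optimisation and changes the basis set. With it, the saddle point comes out with an 11.4 kcal/mol barrier at B3LYP-D3(BJ)/def2-TZVP//B3LYP-D3(BJ)/def2-SVP in the gas phase, in electronic energy, above the reactant at its lowest located minimum. The whole step stands at a -38.2 kcal/mol reaction energy at B3LYP-D3(BJ)/def2-TZVP//B3LYP-D3(BJ)/def2-SVP in the gas phase, in electronic energy, between the reactant and the product, each at its lowest located minimum. What does that shift amount to? With B3LYP-D3(BJ)/def2-SVP as the reference, B3LYP-D3(BJ)/def2-TZVP//B3LYP-D3(BJ)/def2-SVP moves the barrier, counted from the reactant at its lowest located minimum, by no more than 0.6 kcal/mol, in electronic energy in the gas phase: the two values count as about the same.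

The last level changes the functional and the basis set alike. Its single point yields an 11.9 kcal/mol barrier at M06-2X/6-31G(d)//B3LYP-D3(BJ)/def2-SVP in the gas phase, in electronic energy, above the reactant at its lowest located minimum. For the whole step, it yields a -48.0 kcal/mol reaction energy at M06-2X/6-31G(d)//B3LYP-D3(BJ)/def2-SVP in the gas phase, in electronic energy, between the reactant and the product, each at its lowest located minimum. And the shift in the barrier? With B3LYP-D3(BJ)/def2-SVP as the reference, M06-2X/6-31G(d)//B3LYP-D3(BJ)/def2-SVP moves the barrier, counted from the reactant at its lowest located minimum, by no more than 0.1 kcal/mol, in electronic energy in the gas phase: the two values count as about the same. Outside that comparison, ωB97M-V/def2-TZVP, which benchmarks usually find more accurate, gives this step a reaction energy of -48.5 kcal/mol on the same geometries.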